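The bonds to account for stand in `O=C[C:9](/[CH:4]=[CH:3]\[CH:5]=[CH2:2])=[C:6]=[O:8]>>O=C[C:9]1=[CH:4][CH:3]=[CH:5][CH2:2][C:6]1=[O:8]`. C6-C2 is the new bond. C9-C4 rises to a double bond, and C3-C5 rises to a double bond. C6-C9 drops to a single bond, C4-C3 drops to a single bond, and C5-C2 drops to a single bond. The open chain of the reactant `[CH2:2]=[CH:5]/[CH:3]=[CH:4]\[C:9](=[C:6]=[O:8])C=O` has become the six-membered ring of the product `O=C[C:9]1=[CH:4][CH:3]=[CH:5][CH2:2][C:6]1=[O:8]`, and the aldehyde group on C9 is drawn the same on both sides. As drawn, from left to right, this step is a six-electron ring closure of a dienylketene to a cyclohexa-2,4-dienone.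

One saddle point separates these two structures. How high is it? Before that can be answered, a sceptic has to ask what the word high refers to: which kind of energy, counted from where, and computed how? Here energies are given in electronic energy at ωB97M-V/def2-TZVP//B3LYP-D3(BJ)/def2-SVP in the gas phase, unless something else is named, and a barrier is counted from the reactant at its lowest located minimum. For this step the calculation finds an 11.4 kcal/mol barrier in electronic energy above the reactant at its lowest located minimum at ωB97M-V/def2-TZVP//B3LYP-D3(BJ)/def2-SVP in the gas phase. Is that figure all that the barrier can mean?

What has to be known next is what the vibrations contribute. With them included, the same saddle point stands at an 11.2 kcal/mol barrier in electronic energy with zero-point energy above the reactant at its lowest located minimum at ωB97M-V/def2-TZVP//B3LYP-D3(BJ)/def2-SVP in the gas phase. A check on the geometry's own level is available too: going from electronic energy to electronic energy with zero-point energy at B3LYP-D3(BJ)/def2-SVP in the gas phase moves the barrier, counted from the reactant at its lowest located minimum, by 0.2 kcal/mol, which counts as about the same. What about heat content? Enthalpy brings a 10.4 kcal/mol barrier in enthalpy above the reactant at its lowest located minimum at ωB97M-V/def2-TZVP//B3LYP-D3(BJ)/def2-SVP in the gas phase.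

The free energy of activation is the difference in Gibbs free energy between the transition state and the reactant, and it is the quantity that enters the rate constant of transition-state theory. For this saddle point the calculation arrives at a 12.9 kcal/mol barrier in free energy (harmonic, 1 atm) above the reactant at its lowest located minimum at ωB97M-V/def2-TZVP//B3LYP-D3(BJ)/def2-SVP in the gas phase. The same comparison can be made at the geometry's own level: going from electronic energy to free energy (harmonic, 1 atm) at B3LYP-D3(BJ)/def2-SVP in the gas phase raises the barrier, counted from the reactant at its lowest located minimum, by 1.5 kcal/mol.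

Does that number depend on how the low modes are handled? The other treatment yields a 12.4 kcal/mol barrier in free energy (low modes after Grimme, 1 atm) above the reactant at its lowest located minimum at ωB97M-V/def2-TZVP//B3LYP-D3(BJ)/def2-SVP in the gas phase. Its counterpart at the geometry's own level is this: going from electronic energy to free energy (low modes after Grimme, 1 atm) at B3LYP-D3(BJ)/def2-SVP in the gas phase moves the barrier, counted from the reactant at its lowest located minimum, by 1.0 kcal/mol, which counts as about the same. The standard state remains to be examined. For that choice the calculation offers a 12.9 kcal/mol barrier in free energy (harmonic, 1 M) above the reactant at its lowest located minimum at ωB97M-V/def2-TZVP//B3LYP-D3(BJ)/def2-SVP in the gas phase and a 12.4 kcal/mol barrier in free energy (low modes after Grimme, 1 M) above the reactant at its lowest located minimum at ωB97M-V/def2-TZVP//B3LYP-D3(BJ)/def2-SVP in the gas phase.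

A sceptic still has to ask about the method. The geometries now stay fixed, and the question is what other levels make of them. Side by side, the barrier in electronic energy above the reactant at its lowest located minimum in the gas phase, always with the saddle point and the minima on both sides as optimised at B3LYP-D3(BJ)/def2-SVP, comes to 8.8 kcal/mol at B3LYP-D3(BJ)/def2-SVP, 7.9 kcal/mol at B3LYP-D3(BJ)/6-31G(d), 9.9 kcal/mol at M06-2X/6-31G(d), 12.1 kcal/mol at ωB97X-D/def2-TZVP and 11.4 kcal/mol at ωB97M-V/def2-TZVP. Each can also be set against the level of the geometry. One comparison runs like this: going from B3LYP-D3(BJ)/def2-SVP to B3LYP-D3(BJ)/6-31G(d)//B3LYP-D3(BJ)/def2-SVP, in electronic energy in the gas phase, moves the barrier, counted from the reactant at its lowest located minimum, by 0.9 kcal/mol, which counts as about the same. A second one is this: going from B3LYP-D3(BJ)/def2-SVP to M06-2X/6-31G(d)//B3LYP-D3(BJ)/def2-SVP, in electronic energy in the gas phase, raises the barrier, counted from the reactant at its lowest located minimum, by 1.1 kcal/mol. The third is this: going from B3LYP-D3(BJ)/def2-SVP to ωB97X-D/def2-TZVP//B3LYP-D3(BJ)/def2-SVP, in electronic energy in the gas phase, raises the barrier, counted from the reactant at its lowest located minimum, by 3.3 kcal/mol.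

Where does the step lead? The step has a reaction energy of -26.7 kcal/mol in electronic energy between the minima at the two ends of the path at B3LYP-D3(BJ)/def2-SVP in the gas phase. It also has a reaction energy of -26.4 kcal/mol in electronic energy between the minima at the two ends of the path at ωB97M-V/def2-TZVP//B3LYP-D3(BJ)/def2-SVP in the gas phase.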